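Notes to self on the swap in `C[O:8][CH2:2][C@H:1](C)[N:6](C)N>>C[O:8][C@H:1](C)[CH2:2][N:6](C)N`. The forecaster thought of a trade of two groups across the carbon-carbon bond as soon as it saw the two structures. Reading the drawings: in `C[O:8][CH2:2][C@H:1](C)[N:6](C)N` the methoxy oxygen O8 sits on the methylene carbon C2, and the hydrazine nitrogen N6 sits on C1, the carbon that carries a methyl group. In `C[O:8][C@H:1](C)[CH2:2][N:6](C)N` the two heteroatoms have changed places. The list of changes is C2-N6 forms, C1-O8 forms, C2-O8 breaks, C1-N6 breaks. Nothing leaves the molecule and nothing is added. The reacting atoms C1, C2, N6 and O8 make up a ring of four atoms at the saddle point.

The forecaster pictured both migrating atoms bridging the two carbons, each with two partial bonds. The forecaster reasoned that both old bonds would have to be given up to a good extent before the new ones pay anything back. It thought that the lone pairs on the heteroatoms would help the bridged arrangement only a little, and that the methyl and amino groups would count for little. From that a costly barrier was expected. The forecaster argued that reactant and product should be about equally stable as positional isomers, so it expected a central transition state. On the lengths, the forecaster reasoned that oxygen is the smaller atom, so its bridging bond to C2 should be somewhat shorter than that of nitrogen to C2.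

Now the calculation, geometry before energy. The optimised saddle point has C2-N6 at 1.61 Å at the transition state, against C2-N6 at 1.45 Å at the product end of the path. On this bond, the blind forecast of 2.05 Å for C2-N6 at the transition state was 0.44 Å too long. The oxygen side starts with C2-O8 at 1.41 Å at the reactant end of the path, and the saddle point shows C2-O8 at 2.29 Å at the transition state. The forecast of 1.95 Å for C2-O8 was 0.34 Å too short. For the other two bonds the structure has C1-O8 at 2.34 Å and C1-N6 at 1.66 Å. The mode that carries the molecule over the top has a single imaginary frequency of 531i cm-1.

How far has each bond come? A convention to keep in mind: by bond order is meant the Wiberg bond order in the IAO basis, by charge the IAO charge, at B3LYP-D3(BJ)/def2-SVP. On the nitrogen side, C2-N6 has covered 73% of the way to its product bond order at the transition state, and C1-N6 has covered 31% of the way to its product bond order. Here forming runs ahead of breaking, so the guess that both old bonds would first be given up to a good extent does not hold for nitrogen. On the oxygen side, C2-O8 has covered 89% of the way to its product bond order, and C1-O8 has covered 8% of the way to its product bond order. The charge on oxygen is worth writing down: the calculation finds a charge of -0.38 e on O8 at the reactant end of the path and a charge of -0.73 e on O8 at the transition state. Nitrogen has a charge of -0.16 e on N6 at the reactant end of the path and a charge of -0.01 e on N6 at the transition state. As an average over the set, the four forming and breaking bonds have made 50% of their change in bond order on average. Regarding where the saddle point lies, the blind forecast that the transition state would be central holds: this is a central transition state.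

Last the energies, with the convention up front: what follows is electronic energy at M06-2X/def2-TZVP on geometries from B3LYP-D3(BJ)/def2-SVP in the gas phase wherever nothing else is named, with each barrier counted from the minimum at the reactant end of the path. The two ends are linked by a reaction energy of -0.1 kcal/mol in electronic energy between the minima at the two ends of the path at M06-2X/def2-TZVP//B3LYP-D3(BJ)/def2-SVP in the gas phase. For a check across methods I note a barrier of 81.4 kcal/mol in electronic energy above the minimum at the reactant end of the path at B3LYP-D3(BJ)/def2-SVP in the gas phase. A second check is a barrier of 80.8 kcal/mol in electronic energy above the minimum at the reactant end of the path at ωB97M-V/def2-TZVP//B3LYP-D3(BJ)/def2-SVP in the gas phase. The value to remember is a barrier of 82.4 kcal/mol in electronic energy above the minimum at the reactant end of the path at M06-2X/def2-TZVP//B3LYP-D3(BJ)/def2-SVP in the gas phase. Set against that value, the blind forecast of 52.0 kcal/mol for the barrier in electronic energy above the minimum at the reactant end of the path at M06-2X/def2-TZVP//B3LYP-D3(BJ)/def2-SVP in the gas phase was 30.4 kcal/mol too low.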